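At the reactant end of the path, before any bond has started to change, there are two separate molecules: the diazo compound `CN(C)C(=O)[CH:1]=[N+:4]=[N-:6]` and the alkyne `FC(F)[C:5]#[CH:7]`. As drawn, the whole step is `CN(C)C(=O)[CH:1]=[N+:4]=[N-:6].FC(F)[C:5]#[CH:7]>>CN(C)C(=O)[C@H:1]1[N:4]=[N:6][C:5](C(F)F)=[CH:7]1`. As drawn, from left to right, this step is a 1,3-dipolar cycloaddition of a diazo compound to an alkyne.

I read this scheme the way I read any scheme on a group meeting slide, atom by atom. In the diazo compound, the chain of reacting atoms runs C1, N4, N6. C1 is double-bonded to N4, and N4 is double-bonded to N6. The drawing puts a formal plus charge on N4 and a formal minus charge on N6. C1 carries one hydrogen and a dimethylamide group, attached through the carbonyl carbon of the amide. N4 and N6 carry nothing else.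

In the alkyne, the two reacting atoms are C5 and C7, joined by a triple bond. C7 is the end of the alkyne and carries a hydrogen. C5 carries a difluoromethyl group, whose carbon has two fluorines and one hydrogen.

Now the bonds. Two bonds form: C1-C7 joins the carbon bearing the amide to the hydrogen-bearing alkyne carbon, and N6-C5 joins the outer nitrogen to the alkyne carbon bearing the difluoromethyl group. Nothing is cut in two, and the changes elsewhere are changes of bond type. C1-N4 drops to a single bond. C7-C5 is drawn as a triple bond in the alkyne and as a double bond in the product.

The product is one neutral molecule with a five-membered ring, made up of C1, N4, N6, C5 and C7. The formal charges of the diazo group are gone from the drawing. C1 now has four single bonds, to its hydrogen, the amide carbon, N4 and C7, and it is drawn as a stereocentre. The ring has its two nitrogens side by side, and C7 keeps its hydrogen while C5 keeps the difluoromethyl group.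

Between the two ends lies the saddle point, where the reacting atoms form a ring of five atoms. It is s-trans: the non-reacting carbonyl group on C1 has its oxygen on the side of its bond to C1 away from the double bond C1-N4.

Energies are electronic, at B3LYP-D3(BJ)/def2-SVP in the gas phase, counted from the complex of the two partners; how far a bond has come means the share made of its change in Wiberg bond order between the path's two ends. This step's barrier is 19.0 kcal/mol and its reaction energy -45.0 kcal/mol. The saddle point in numbers: C1-C7 2.18 Å (bond order 0.33) and N6-C5 2.36 Å (bond order 0.24). On the mean the two forming bonds have come 26% of their way at the saddle point; the 277 steps of its class computed alike show a median of 26%, eight of ten between 23% and 29%: this step lies inside that span. Halved at the median of their reaction energies, -44.4 kcal/mol, these steps show a median of 25% at the saddle points of the more downhill half and of 28% in the other half: in this class the bonds have come less far at the saddle points of the more downhill steps; this step is of the more downhill half. Three classes, computed alike and ordered by their median reaction energies, each with that median and, behind it, the median of how far the bonds have come at its saddle points: this step's own class, 277 steps: -44.4 kcal/mol, 26%; 65 steps of the kind a 1,3-shift of boron from carbon to oxygen in an alpha-boryl ketone: -15.1 kcal/mol, 51%; 648 steps of the kind a [1,5]-sigmatropic hydrogen shift: -1.4 kcal/mol, 49%. Within 3 points of the median of this step's class: there lie eight of ten or more of its steps, and so much a next step of the class has to allow for; less far the more downhill that next step is.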